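Which bonds change when this ring gives up carbon dioxide, and what do I keep in mind for a further step of its class?

Good question; take the drawing slowly, looking at the groups on and beside the reacting atoms: `COC(=O)O[C:2]1=[CH:4][C@@H:1](C)[O:8][C:3](=O)[CH2:7]1>>COC(=O)O[C:2](/[CH:4]=[CH:1]/C)=[CH2:7].O=[C:3]=[O:8]`.

As drawn, from left to right, this step is a retro-hetero-Diels-Alder loss of carbon dioxide from a 3,6-dihydro-2-pyranone to a diene.

On the left stands one molecule, a six-membered ring with one oxygen among its members. C7 is a methylene carbon, bonded to the carbonyl carbon C3 on one side and to C2 on the other. C2 carries the methyl carbonate group through an oxygen and is double-bonded to C4, which holds one hydrogen. C1 bears a methyl group and one hydrogen and is a stereocentre as drawn; it is bonded to the ring oxygen O8, and O8 is bonded to C3. On the right stand two molecules: the open-chain diene `[CH2:7]=[C:2](/[CH:4]=[CH:1]/C)OC(=O)OC` and carbon dioxide, `O=[C:3]=[O:8]`. Two bonds are gone, C7-C3 and C1-O8. C3 leaves with both its oxygens. C7-C2 rises to a double bond. C4-C1 rises to a double bond too, drawn trans, and C1 is no longer a stereocentre. C2-C4 drops to a single bond. O8-C3 rises to a double bond.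

Only the level of the energy changes: the geometries are those of B3LYP-D3(BJ)/def2-SVP; reaction energies are differences between the separate, relaxed molecules of the two sides; the comparison is of electronic energies in the gas phase. This step's reaction energy is 2.5 kcal/mol at B3LYP-D3(BJ)/def2-SVP and -3.0 kcal/mol at B3LYP-D3(BJ)/def2-TZVP, a shift of -5.5 kcal/mol; the two levels give the reaction energy opposite signs. Over 492 counted steps of this class, shifts run from -7.1 kcal/mol to -5.9 kcal/mol in eight cases of ten, with a median of -6.4 kcal/mol; this step is among those counted and lies over that span. For a further step of this class, its reaction energy at B3LYP-D3(BJ)/def2-SVP less 6.4 kcal/mol stands for the one at B3LYP-D3(BJ)/def2-TZVP, with a margin of 0.7 kcal/mol, as far as that span reaches from the median; the margin is on the shift between the two levels alone, not on how accurate either level is. Worked on this step, 2.5 kcal/mol less 6.4 kcal/mol makes -3.9 kcal/mol; the value computed at B3LYP-D3(BJ)/def2-TZVP is -3.0 kcal/mol, 0.9 kcal/mol away, outside the margin. On the same geometries ωB97M-V/def2-TZVP gives this step a reaction energy of +3.4 kcal/mol. Whether the step is uphill or downhill therefore depends on the level.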